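Let us start with what sits on the board. The reactant `O=[C:3]1[CH2:4][C@@H:2](c2ncco2)[O:8]1` is a four-membered lactone ring. C3 is the carbonyl carbon, with its exocyclic oxygen, and it is bonded to the ring oxygen O8 and to the methylene carbon C4. C2 closes the ring between C4 and O8, and it carries one hydrogen and an oxazole ring. By bond order is meant the Wiberg bond order in the IAO basis.

Now we compare both ends of the arrow. C4-C2 breaks and O8-C3 breaks, so the ring comes apart into two pieces. C4-C3 rises to a double bond, and so does C2-O8. C3 and C4 leave as the ketene `C=C=O`, while C2 and O8 leave as the aldehyde `O=Cc1ncco1`, which keeps the oxazole ring.

What might one guess from these drawings alone? The forecaster reasoned that the ring would open unevenly, with charge separating in the transition state. Stretching O8-C3 with C4-C2 intact would build negative charge on O8, and that charge should be tolerable on oxygen. It would also leave C3 as an acyl-type cation on its way to the ketene. Stretching C4-C2 first would instead call for an enolate on C3 and C4 and a cation at C2. The forecaster thought that the ring nitrogen would keep the oxazole from helping that cation much. The forecaster concluded that O8-C3 would loosen first, with C4-C2 breaking behind it as the ketene and the aldehyde took shape. The forecaster inferred that no intermediate would form. The charge-separated arrangement should simply relax to the two products through a single saddle. The forecaster also reasoned that the step would be endothermic, with ketene a high-energy product. That should push the transition state toward the product side. The barrier should resemble that of a forbidden cycloreversion with no catalyst, tempered somewhat by the conjugating ring on C2 and by the opening of the ring.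

Now we walk along the path, and we need one convention for the energies: energies are given in electronic energy at B3LYP-D3(BJ)/def2-SVP in the gas phase, unless something else is named, and a barrier is counted from the minimum at the reactant end of the path. We begin near the reactant end and keep our eyes on the two ring bonds that must break. At 4% of the stretch of the path in which the bonds change the electronic energy at B3LYP-D3(BJ)/def2-SVP in the gas phase is 15.1 kcal/mol above the minimum at the reactant end of the path, with C4-C2 at 1.64 Å (bond order 0.93), O8-C3 at 1.40 Å (0.97).

Next we move up to the saddle. Where does the transition state lie? The transition state lies at 60% of the stretch of the path in which the bonds change. The blind forecast that the transition state would be late holds: judged by how far the bond changes have come, the transition state is late.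

How high is that saddle? The calculation places it at a barrier of 52.1 kcal/mol in electronic energy above the minimum at the reactant end of the path at B3LYP-D3(BJ)/def2-SVP in the gas phase. Right beside it stands a barrier of 59.7 kcal/mol in electronic energy above the minimum at the reactant end of the path at ωB97M-V/def2-TZVP//B3LYP-D3(BJ)/def2-SVP in the gas phase. The blind forecast of 47.0 kcal/mol for the barrier in electronic energy above the minimum at the reactant end of the path at B3LYP-D3(BJ)/def2-SVP in the gas phase came out 5.1 kcal/mol too low.

Do the two breaking bonds move together, or one after the other? We can mark where each passes its midpoint. C4-C2 is half changed at 48% of the stretch of the path in which the bonds change, and O8-C3 is half changed at 60% of that stretch. The blind forecast that O8-C3 would change before C4-C2 along the path has the numbers leaning against it: they put C4-C2 ahead, though not by enough on every measure for a firm call.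

On how the path runs as a whole, the forecast that the path would run in one stage holds: along the path the bonds change in one stage.

Close to the product end of the stretch, we look at the same two ring bonds once more. At 99% of the stretch of the path in which the bonds change the electronic energy at B3LYP-D3(BJ)/def2-SVP in the gas phase is 37.0 kcal/mol above the minimum at the reactant end of the path, with C4-C2 at 2.68 Å (bond order 0.03), O8-C3 at 2.22 Å (0.08).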